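`C[C@@H:3]1[C:6](=O)[NH:9][C@@H:2]1C`

Which bonds have to be broken and made among C2, C3, C6 and N9 in `C[C@@H:3]1[C:6](=O)[NH:9][C@@H:2]1C>>C/[CH:3]=[CH:2]\C.O=[C:6]=[NH:9]`? A carbon-carbon bond breaks, a carbon-nitrogen bond breaks, a carbon-carbon single bond becomes a double bond and a carbon-nitrogen single bond becomes a double bond: this step and the other members of its class, steps that start from one molecule, taken from two public data sets and computed anew, share this pattern of bonds. For the class it counts which bonds change and which of them share an atom, nothing else in the molecule; no member has more than 9 non-hydrogen atoms.

What is the starting molecule? It is a beta-lactam, `C[C@@H:3]1[C:6](=O)[NH:9][C@@H:2]1C`, with a ring of four atoms: C3, C6, N9 and C2, with C2 joined back to C3. C6 is the carbonyl carbon of the amide and bears the oxygen. N9 bears one hydrogen and links C6 to C2. C2 and C3 each bear a methyl group and a hydrogen, and both are stereocentres.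

Which ring bonds are lost? C3-C6 breaks, between a methyl-bearing ring carbon and the carbonyl carbon. C2-N9 breaks, between the other methyl-bearing ring carbon and the nitrogen. These two bonds share no atom, and with both gone the ring is cut into two molecules.

What is new in those two molecules? C2-C3 rises to a double bond in the butene `C/C=C\C`, drawn as the cis alkene: each alkene carbon bears a methyl group and a hydrogen, with both methyl groups on the same side. N9-C6 rises to a double bond in isocyanic acid, `[NH:9]=[C:6]=O`, where C6 now bears two double bonds, one to N9 and one to oxygen, and N9 bears one hydrogen.

The two barriers are taken from the minimum at the reactant end of the path; one level serves throughout, B3LYP-D3(BJ)/def2-SVP in the gas phase, for geometries and harmonic frequencies too; in this class one molecule passes through the saddle point. No vibration is ever at rest; what all of them keep at absolute zero is the zero-point energy, and its change enters the barrier. With zero-point energy the barrier of this step reads 46.4 kcal/mol, in electronic energy 49.2 kcal/mol: they differ by the correction, -2.8 kcal/mol. Over 77 counted steps of the class: a median correction of -3.1 kcal/mol, -3.9 kcal/mol to -1.9 kcal/mol for four in five; this step's correction lies inside that range. The rule to carry over: electronic barrier less 3.1 kcal/mol gives the barrier with zero-point energy, within 1.2 kcal/mol for at least four in five counted steps. What the median correction gives here, 46.1 kcal/mol, misses the computed 46.4 kcal/mol by 0.3 kcal/mol: inside the margin.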